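`C=[C:4]([C:7](=O)O)/[CH:9]=[N:8]/O`

Four atoms, C4, C9, N8 and C7, make up the ring of the saddle point in the step `C=[C:4]([C:7](=O)O)/[CH:9]=[N:8]/O>>C=[C:4]=[CH:9][N:8](O)[C:7](=O)O`. On the left, C4 carries a methylene end through a double bond, the carboxylic acid carbon C7 and the carbon C9, and C9 is joined by a double bond to N8, which bears a hydroxyl group. On the right, C7 stands on N8, and C4 lies between two double bonds. The acid group has therefore moved from carbon to nitrogen. The bond C7-C4 breaks and the new bond C7-N8 forms. In the same step, C4-C9 rises to a double bond and C9-N8 drops to a single bond.

The saddle point and the minima on both sides were optimised at B3LYP-D3(BJ)/def2-SVP, and every other level here is a single point on those geometries. How high is the barrier at the level of the geometries? What do the other two levels give for these structures, and how large is each shift?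

The level is B3LYP-D3(BJ)/def2-SVP in the gas phase and the energies are given in electronic energy, unless something else is named; a barrier is counted from the minimum at the reactant end of the path. The optimisation level itself gives a barrier in electronic energy above the minimum at the reactant end of the path at B3LYP-D3(BJ)/def2-SVP in the gas phase that comes to 69.9 kcal/mol. A first single point yields a barrier in electronic energy above the minimum at the reactant end of the path at B3LYP/def2-SVP//B3LYP-D3(BJ)/def2-SVP in the gas phase that comes to 70.0 kcal/mol. A second single point, with another functional and another basis set, delivers a barrier in electronic energy above the minimum at the reactant end of the path at ωB97M-V/def2-TZVP//B3LYP-D3(BJ)/def2-SVP in the gas phase that comes to 72.2 kcal/mol.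

Now the two minima. Between them the calculation has a reaction energy of 21.3 kcal/mol in electronic energy between the minima at the two ends of the path at B3LYP-D3(BJ)/def2-SVP in the gas phase. The first single point supplies a reaction energy of 20.9 kcal/mol in electronic energy between the minima at the two ends of the path at B3LYP/def2-SVP//B3LYP-D3(BJ)/def2-SVP in the gas phase. The second one supplies a reaction energy of 22.3 kcal/mol in electronic energy between the minima at the two ends of the path at ωB97M-V/def2-TZVP//B3LYP-D3(BJ)/def2-SVP in the gas phase.

There remain the shifts of the barrier, taken in the same order. At B3LYP-D3(BJ)/def2-SVP, in electronic energy, the D3(BJ) dispersion term moves the barrier, counted from the minimum at the reactant end of the path, by 0.0 kcal/mol, which counts as about the same. For the second single point, set against B3LYP-D3(BJ)/def2-SVP, ωB97M-V/def2-TZVP//B3LYP-D3(BJ)/def2-SVP raises the barrier, counted from the minimum at the reactant end of the path, by 2.3 kcal/mol, both in electronic energy in the gas phase.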